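Bonds to make and break in `[CH2:3]=[O+:5][O-:4].COC(C[OH:2])OC>>COC(C[O:2][CH2:3][O:5][OH:4])OC`: C3-O2 and O4-H2 form, O2-H2 breaks. As drawn, from left to right, this step is an addition of the O-H bond of a single water or alcohol molecule across a carbonyl oxide, computed in the gas phase. The carbonyl oxide `[CH2:3]=[O+:5][O-:4]` is a chain of three heavy atoms: C3 carries two hydrogens and a double bond to O5, and O5 is singly bonded to O4. O5 has the formal positive charge, O4 the formal negative one. The alcohol `COC(C[OH:2])OC` has H2 on O2, and O2 is bonded to a methylene carbon. The next carbon along bears one hydrogen and two methoxy groups. H2 passes from O2 to O4, the terminal oxygen of the chain. C3-O5 drops to a single bond. The product `COC(C[O:2][CH2:3][O:5][OH:4])OC` is one neutral molecule with no formal charges. In it O2 links the methylene carbon of the former alcohol to C3, and C3 is now a second methylene carbon, lying between O2 and O5. From O5 the chain runs on to O4, which ends it as a hydroperoxy group carrying the former H2. One set of geometries, optimised at B3LYP-D3(BJ)/def2-SVP, serves both levels; electronic energies in the gas phase are used throughout; by reaction energy is meant the difference between the separate, relaxed molecules of the two sides. For this step the calculation gives a reaction energy of -59.1 kcal/mol at B3LYP-D3(BJ)/def2-SVP and of -51.3 kcal/mol at B3LYP-D3(BJ)/def2-TZVP: the reaction energy shifts by +7.8 kcal/mol. Over 95 counted steps of this class, the shift has a median of +8.8 kcal/mol, eight of ten from +6.6 kcal/mol to +10.3 kcal/mol; among those counted, this step lies inside that span. On a further step of the class, the reaction energy at B3LYP-D3(BJ)/def2-TZVP is estimated as the one at B3LYP-D3(BJ)/def2-SVP plus 8.8 kcal/mol, with a margin of 2.2 kcal/mol, that span's farthest reach from its median; the margin is on the shift between the two levels alone, not on how accurate either level is. Worked on this step, -59.1 kcal/mol plus 8.8 kcal/mol makes -50.3 kcal/mol; at B3LYP-D3(BJ)/def2-TZVP the calculation gives -51.3 kcal/mol; the two values lie 1.0 kcal/mol apart, inside the margin.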